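`Cl[c:4]1o[cH:8][cH:1][cH:3]1.O=C/[CH:9]=[CH:6]/C(F)(F)F`

On seeing the two structures, the forecaster thought of a cycloaddition in which the five-membered oxygen ring supplies four carbons and the enal supplies two. The forecaster reasoned that the ring would give up a stabilisation of its own on the way to the bridged product. It reasoned further that the chlorine on C4 would make the ring still more reluctant. The enal, with its aldehyde and trifluoromethyl groups, was thought to be strongly activated, but the forecaster judged that the ring would offer too little in return to make the climb an easy one. On the two new bonds, the forecaster argued that C6 should carry the greater weight for bonding and that C8 should be the more nucleophilic end of the ring. It therefore expected C8-C6 to be the shorter contact at the saddle point and C4-C9 the longer. The forecaster assumed that the product would lie only slightly below the reactants or level with them, and it expected a saddle point with moderately short contacts that should still count as central.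

What has to be fixed before any of this can be tested? The names, to begin with: partner A is `Cl[c:4]1[cH:3][cH:1][cH:8]o1`, which bears C1, C3, C4 and C8, and partner B is `O=C/[CH:9]=[CH:6]/C(F)(F)F`, which bears C6 and C9. As drawn, C4-C9 forms and C8-C6 forms, and the six reacting atoms make up the ring of the transition state, which is exo with the enal s-cis.

How far apart are the carbons of the contact at the chlorinated carbon? The optimised saddle point has C4-C9 measuring 2.46 Å at the transition state. The forecast of 2.45 Å for C4-C9 was 0.01 Å too short, which counts as a hit.

And the contact at the other end of the ring? There the geometry shows C8-C6 measuring 1.93 Å. On this second distance, the forecast of 2.15 Å for C8-C6 was 0.22 Å too long.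

A distance alone says nothing about how much bonding has developed, and for that a definition is needed: the bond orders are of Wiberg's kind, in the IAO basis and the charges are IAO charges, at B3LYP-D3(BJ)/def2-SVP. By that count, the bond order of C4-C9 at the transition state, 0.25, is smaller than that of C8-C6, 0.53. Set against the product, C4-C9 has covered 27% of the way to its product bond order at the transition state, and C8-C6 has covered 56% of the way to its product bond order. Over both bonds, the two forming bonds have made 41% of their change in bond order on average. As to where the saddle point lies on the way, the blind forecast that the transition state would be central holds: the saddle point is central.

What remains is the height, and a height needs a convention: what follows is electronic energy at B3LYP-D3(BJ)/def2-TZVP on geometries from B3LYP-D3(BJ)/def2-SVP in the gas phase wherever nothing else is named, with each barrier counted from the separated molecules. How high is the climb? The calculation finds a barrier of 9.8 kcal/mol in electronic energy above the separated molecules at B3LYP-D3(BJ)/def2-SVP in the gas phase. Next to it stands a barrier of 15.4 kcal/mol in electronic energy above the separated molecules at B3LYP-D3(BJ)/def2-TZVP//B3LYP-D3(BJ)/def2-SVP in the gas phase. Against this value, the blind forecast of 19.5 kcal/mol for the barrier in electronic energy above the separated molecules at B3LYP-D3(BJ)/def2-TZVP//B3LYP-D3(BJ)/def2-SVP in the gas phase was 4.1 kcal/mol too high.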